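What could the forecaster see, and what was hidden from it? It could see the structures: the reactant `O=CCOC(=O)O`, the two products `O=C1CO1` and `O=CO`, and the list of bonds that change. It could see no energy, no length and no geometry of the saddle point. In labelled form the step is `O=[C:4](O[CH2:7][CH:6]=O)[OH:1]>>O=[C:4]1O[CH2:7]1.O=[CH:6][OH:1]`. C4 is the carbonyl carbon that carries the hydroxyl oxygen O1. C7 is the methylene carbon and C6 is the aldehyde carbon next to it. C7-C4 forms and C6-O1 forms. C7-C6 breaks and C4-O1 breaks. One product has a ring of three atoms as drawn; the other product takes O1 along with C6.

How did the reasoning go from there? The forecaster reasoned that a swap of two sigma bonds across four centres is electronically unfavourable. It reasoned that the aldehyde carbon could accept O1 and so would help only a little. The forecaster argued that closing a three-membered lactone should add further to the cost, so a very high barrier was expected. The forecaster assumed an endothermic step, and it concluded that the transition state should therefore sit late. On the same reasoning the forming C7-C4 contact was expected to be close to a normal single bond at the saddle point. The breaking C4-O1 bond was expected to be well stretched there.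

What has to be known before any of this can be weighed? The geometry of the saddle point comes before the energy. The reacting atoms form a ring of four atoms there, and the optimised structure has a single imaginary frequency of 619i cm-1. Where does the new carbon-carbon bond stand? The calculation places C7-C4 at 1.73 Å at the transition state, against C7-C4 at 1.45 Å at the product end of the path. On that distance, the blind forecast of 1.95 Å for C7-C4 at the transition state is 0.22 Å longer than the calculated value. And the carbon-oxygen bond that is given up? It starts with C4-O1 at 1.35 Å at the reactant end of the path and the saddle point has C4-O1 at 1.64 Å at the transition state. The forecast of 2.05 Å for C4-O1 is 0.41 Å longer than the calculated value. For the remaining two bonds the same structure shows C6-O1 at 1.64 Å and C7-C6 at 2.18 Å.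

Lengths of different kinds of bond are awkward to set side by side. How far has each bond changed, counted on one scale? A convention is needed for that: the charges are IAO charges and the bond orders are of Wiberg's kind, in the IAO basis, at B3LYP-D3(BJ)/def2-SVP. Counted this way, C7-C4 has covered 48% of the way to its product bond order at the transition state, and C4-O1 has covered 48% of the way to its product bond order. For the pair at the aldehyde carbon, C6-O1 has covered 51% of the way to its product bond order, while C7-C6 has covered 69% of the way to its product bond order. On average the four forming and breaking bonds stand at 54% of their change in bond order. Is there more than one phase to the motion? Along the path the bonds change in one stage. Now the place of the saddle point along the way: the blind forecast that the transition state would be late does not hold: this is a central transition state.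

Do the atoms change their charge on the way up? C7 goes from a charge of -0.10 e on C7 at the reactant end of the path to a charge of -0.23 e on C7 at the transition state. C4 goes from a charge of 0.66 e on C4 at the reactant end of the path to a charge of 0.62 e on C4 at the transition state.

There remains the question of height, and a height needs a zero and a method. Here barriers are counted from the minimum at the reactant end of the path; unless something else is named they are given in electronic energy, in the gas phase, at M06-2X/def2-TZVP//B3LYP-D3(BJ)/def2-SVP. What separates the two ends of the path? The computed result is a reaction energy in electronic energy between the minima at the two ends of the path at M06-2X/def2-TZVP//B3LYP-D3(BJ)/def2-SVP in the gas phase that comes to 30.0 kcal/mol. How high is the climb itself? The four-membered saddle point comes with a barrier of 96.1 kcal/mol in electronic energy above the minimum at the reactant end of the path at M06-2X/def2-TZVP//B3LYP-D3(BJ)/def2-SVP in the gas phase. Against this number, the blind forecast of 68.0 kcal/mol for the barrier in electronic energy above the minimum at the reactant end of the path at M06-2X/def2-TZVP//B3LYP-D3(BJ)/def2-SVP in the gas phase lies 28.1 kcal/mol under the calculated value.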